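Look at what is attached around the reacting atoms in `CCC[C:1]#[C:8][CH2:6][O:2][CH:7]=[CH2:4]>>CCC[C:1]([CH2:4][CH:7]=[O:2])=[C:8]=[CH2:6]`: a propyl chain sits on C1, one end of the triple bond, and a methylene group, C6, sits on C8, the other end of it. That methylene carries the ether oxygen O2, and O2 carries a vinyl group made of C7, with one hydrogen, and C4, with two. The step drawn here, read from left to right, is a propargyl Claisen-type [3,3]-sigmatropic rearrangement to an allene. The starting material is one open-chain molecule with no ring, and the same atoms appear on the right of the arrow, with nothing added and nothing lost. The six atoms C1, C8, C6, O2, C7 and C4 are linked in a chain, with the triple bond at one end and the double bond at the other. C1 and C4 are the two atoms at the ends of that chain. They are the pair that join: C4-C1 forms, a new carbon-carbon bond. In the same step O2-C6 breaks, and O2 stays attached to C7 alone. C7-O2 rises to a double bond, while C4-C7 drops to a single bond. On the other side of the chain, C6-C8 rises to a double bond, and the triple bond C8-C1 becomes a double bond. At the saddle point the reacting atoms form a ring of six atoms. The product is open-chain again, and what is new in it is an aldehyde at C7 and an allene running through C1, C8 and C6, with C1 now bearing the propyl chain and the methylene C4, and C6 a bare methylene end. Geometries from B3LYP-D3(BJ)/def2-SVP; on them electronic energies in the gas phase, barriers from the reactant at its lowest located minimum. At B3LYP-D3(BJ)/def2-SVP this step's barrier is 28.8 kcal/mol, at B3LYP-D3(BJ)/def2-TZVP 27.5 kcal/mol: a move by -1.3 kcal/mol. In its class, 112 steps computed alike, the same change comes to -1.1 kcal/mol in the median and to between -1.8 kcal/mol and +0.3 kcal/mol in eight of ten: this step lies inside that span. The barrier at B3LYP-D3(BJ)/def2-SVP with the class's median added came within 1.4 kcal/mol of the barrier at B3LYP-D3(BJ)/def2-TZVP in eight of ten or more of these steps: allow for as much on a next step of the class. This step's own sum, 27.7 kcal/mol, misses its barrier at B3LYP-D3(BJ)/def2-TZVP by 0.2 kcal/mol: within the allowance.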